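`C[SiH:9](C)[C@@H:7]1[CH:6]=[CH:3][CH:2]=[C:1]1c1ccc(Br)cc1`

In the reactant, a dimethylsilyl group and a hydrogen sit on the saturated ring carbon C7, and a para-bromophenyl group sits on its ring neighbour C1: `C[SiH:9](C)[C@@H:7]1[CH:6]=[CH:3][CH:2]=[C:1]1c1ccc(Br)cc1>>C[SiH:9](C)[C@H:6]1[CH:7]=[C:1](c2ccc(Br)cc2)[CH:2]=[CH:3]1`. The step drawn here, read from left to right, is a [1,5]-sigmatropic shift of a silyl group around a cyclopentadiene ring. The reactant is a cyclopentadiene with five carbons in its ring: C7, C6, C3, C2 and C1. The silicon atom, Si9, carries two methyl groups and one hydrogen, and its one bond to the ring goes to C7. C7 is the stereocentre of the reactant. The two ring double bonds are C6-C3 and C2-C1, joined through the single bond C3-C2, and the four carbons C6, C3, C2 and C1 make up the diene. The aryl group stands on C1, one end of that diene, and C1 bears no hydrogen. C6, the other end of the diene and the other ring neighbour of C7, bears one hydrogen, as do C3 and C2. The step moves silicon from C7 to C6: Si9-C7 breaks and Si9-C6 forms, and silicon keeps its two methyl groups and its hydrogen. In the same step, C6-C3 drops to a single bond, C2-C1 drops to a single bond, C3-C2 rises to a double bond and C7-C1 rises to a double bond. The product `C[SiH:9](C)[C@@H:6]1[CH:3]=[CH:2][C:1](c2ccc(Br)cc2)=[CH:7]1` is an isomer of the reactant: C6 is now the saturated ring carbon and stereocentre, bearing silicon and hydrogen, C7 bears one hydrogen on the new double bond C7-C1, and the aryl group on C1 now stands on an inner carbon of the diene. On geometries from B3LYP-D3(BJ)/def2-SVP throughout: electronic energies in the gas phase, with barriers from the reactant at its lowest located minimum. This step's barrier reads 14.1 kcal/mol at B3LYP/def2-SVP and 16.0 kcal/mol at B3LYP-D3(BJ)/def2-SVP, a move by +1.9 kcal/mol. The class's own record, 212 steps computed alike: a median move of -0.4 kcal/mol, eight of ten from -1.1 kcal/mol to +0.4 kcal/mol: this step lies over the upper end of that span. A small median move, -0.4 kcal/mol: on a next step of this class computed alike allow for 0.8 kcal/mol around the barrier at B3LYP/def2-SVP with the median added: so near the sum came to the barrier at B3LYP-D3(BJ)/def2-SVP in eight of ten or more of these steps. On this step itself 14.1 kcal/mol with the median added gives 13.7 kcal/mol, 2.3 kcal/mol from the 16.0 kcal/mol at B3LYP-D3(BJ)/def2-SVP: outside that allowance.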